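Notes to self on this step: `O=[S@:5]1[CH2:9][C:6](c2ccccn2)=[CH:2][CH2:4][O:8]1>>O=[S:5]=[O:8].c1ccc([C:6](=[CH2:9])[CH:2]=[CH2:4])nc1`.

At first sight the forecaster reasoned that sulfur dioxide would be an excellent fragment to lose. The drawing, read slowly: a six-membered ring runs S5, C9, C6, C2, C4, O8 and back to S5, with a further oxygen double-bonded to S5 and a pyridyl group on C6. C9-S5 and C4-O8 break. C6-C2 drops to a single bond, and C9-C6 and C2-C4 each rise to a double bond. O8-S5 rises to a double bond as well.

The forecaster thought the pyridyl group would conjugate with the forming diene, and that part of that conjugation would already help at the transition state. It reasoned that this would lower the barrier somewhat. It expected a barrier within reach of gentle heating, with the conjugation keeping it toward the lower end of the guessed range.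

On the lengths, the forecaster reasoned that C9-S5 would start long and weak and would stretch further at the transition state. C4-O8 was expected to start shorter and stronger, and it should still show substantial elongation. The forecaster pictured both bonds well stretched at the transition state, with the diene not yet planar and sulfur dioxide "not yet linear", mistaking the shape of free sulfur dioxide, which is bent. It concluded that the transition state would be central.

Now the calculation. The step drawn here, read from left to right, is a retro-hetero-Diels-Alder loss of sulfur dioxide from a sultine to a diene. The path here is the endo one, and the reacting atoms form a ring of six at the transition state.

Convention for the energies: unless something else is named, an energy here is a free energy (harmonic, 1 M) at ωB97M-V/def2-TZVP on geometries from B3LYP-D3(BJ)/def2-SVP in the gas phase, and a barrier is counted from the reactant at its lowest located minimum. For the climb itself, the calculation gives a 22.8 kcal/mol barrier in free energy (harmonic, 1 M) above the reactant at its lowest located minimum at ωB97M-V/def2-TZVP//B3LYP-D3(BJ)/def2-SVP in the gas phase. The blind forecast of 27.0 kcal/mol for the barrier in free energy (harmonic, 1 M) above the reactant at its lowest located minimum at ωB97M-V/def2-TZVP//B3LYP-D3(BJ)/def2-SVP in the gas phase lies 4.2 kcal/mol over the calculated value. For the step as a whole there is a reaction energy in free energy (harmonic, 1 M) between the separate, relaxed molecules of the two sides at ωB97M-V/def2-TZVP//B3LYP-D3(BJ)/def2-SVP in the gas phase that comes to -1.7 kcal/mol.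

Next, the breaking bonds. The ring starts with C9-S5 at 1.85 Å at the reactant end of the path, and the saddle point has C9-S5 at 2.19 Å at the transition state. The forecast of 2.40 Å for C9-S5 is 0.21 Å longer than the calculated value. The other breaking bond starts as C4-O8 at 1.43 Å at the reactant end of the path and reaches C4-O8 at 2.01 Å at the transition state. The forecast of 2.05 Å for C4-O8 is 0.04 Å longer than the calculated value and counts as a hit.

How far have the bonds come? Charges are IAO charges and bond orders are Wiberg bond orders in the IAO basis, at B3LYP-D3(BJ)/def2-SVP. On the oxygen end of the breaking carbon-oxygen bond, the charge goes from -0.56 e on O8 at the reactant end of the path to -0.70 e on O8 at the transition state. On its carbon end, the charge goes from -0.06 e on C4 at the reactant end of the path to -0.12 e on C4 at the transition state. The bond order of C4-O8 at the transition state, 0.37, is smaller than that of C9-S5, 0.46. The two carbon-carbon bonds that end up double stand at a bond order of 1.31 for C9-C6 at the transition state and a bond order of 1.45 for C2-C4. The ring's drawn double bond shows a bond order of 1.39 for C6-C2, and the ring sulfur-oxygen bond shows a bond order of 1.10 for O8-S5. C9-S5 has made 51% of its change in bond order, and C4-O8 has made 62% of its change in bond order. On average the two breaking bonds stand at 56% of their change in bond order, with a synchronicity of 0.90 at the transition state.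

Where the saddle point sits on the path: the blind forecast that the transition state would be central holds: this is a central transition state.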